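Faced with `C[CH3:3].C[N-:1]/[NH+:5]=[N:9]\O>>C[N:1]([NH:5][NH:9]O)[CH2:3]C`, the forecaster reasoned that the nitrogen chain would insert into a carbon-hydrogen bond of ethane through a single cyclic transition state.

What do the structures show? Partner A is `C[N-:1]/[NH+:5]=[N:9]\O`, which bears N1, N5 and N9, and partner B is `C[CH3:3]`, which bears C3 and H3. In partner A, N1 carries the methyl group and the formal negative charge, N5 carries a hydrogen and the formal positive charge, and N9, double-bonded to N5, carries the hydroxyl group. In partner B, C3 is one of the two carbons and H3 is one of its hydrogens. Two bonds form, C3-N1 and N9-H3, and one breaks, C3-H3, while N5-N9 drops to a single bond. In the product, N1 bears the methyl and ethyl groups, and N9 bears the hydroxyl group and the former H3. The reacting atoms C3, H3, N9, N5 and N1 make a ring of five atoms at the transition state.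

How hard should this be? The forecaster reasoned that N1 would be the nucleophilic end and that N9 would take up the hydrogen. The forecaster judged the substrate to be the decisive factor. It reasoned that the ethane bond would be strong and unactivated, with no neighbouring heteroatom or pi system to help. It thought that the negative charge would spread along the chain and leave N1 only moderately nucleophilic. The hydroxyl group should somewhat reduce the basicity of N9. The forecaster concluded that such an insertion should be much harder than the cycloaddition of a dipole to an alkene.

What should the transition state look like? The forecaster expected it to be central, since the strong carbon-hydrogen bond would have to break before the new bonds delivered much stabilization. The forecaster expected C3-H3 to be clearly stretched and N9-H3 to be partly formed at a similar distance.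

How high is the climb in the calculation? Barriers are counted from the separated molecules; unless something else is named they are given in electronic energy, in the gas phase, at M06-2X/def2-TZVP//B3LYP-D3(BJ)/def2-SVP. The optimisation level yields a 55.6 kcal/mol barrier in electronic energy above the separated molecules at B3LYP-D3(BJ)/def2-SVP in the gas phase. Next comes a 59.0 kcal/mol barrier in electronic energy above the separated molecules at M06-2X/def2-TZVP//B3LYP-D3(BJ)/def2-SVP in the gas phase. The blind forecast of 43.0 kcal/mol for the barrier in electronic energy above the separated molecules at M06-2X/def2-TZVP//B3LYP-D3(BJ)/def2-SVP in the gas phase was 16.0 kcal/mol too low.

What does it cost to bring each partner to its geometry at the saddle point? The electronic distortion energy of partner A at B3LYP-D3(BJ)/def2-SVP in the gas phase, 34.3 kcal/mol, is smaller than that of partner B, 47.4 kcal/mol. Against these costs stands an electronic interaction energy of -26.2 kcal/mol between the two distorted partners at the transition state at B3LYP-D3(BJ)/def2-SVP in the gas phase.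

Now the bond that has to break. The calculation has a C3-H3 distance of 1.10 Å at the reactant end of the path and then a C3-H3 distance of 1.54 Å at the transition state. The forecast of 1.38 Å for C3-H3 was 0.16 Å too short.

The hydrogen's new partner comes next. The end of the path has an N9-H3 distance of 1.03 Å at the product end of the path, and the saddle point has an N9-H3 distance of 1.18 Å at the transition state. The forecast of 1.32 Å for N9-H3 was 0.14 Å too long.

What of the new carbon-nitrogen link? The optimised structure has a C3-N1 distance of 2.39 Å, and the path ends with a C3-N1 distance of 1.46 Å at the product end of the path.

The next question needs another measure. Bond orders are Wiberg bond orders in the IAO basis and charges are IAO charges, at B3LYP-D3(BJ)/def2-SVP. The saddle point carries a bond order of 0.41 for C3-N1 at the transition state, a bond order of 0.60 for N9-H3 and a bond order of 0.33 for C3-H3. Inside the nitrogen chain stand a bond order of 1.27 for N1-N5 and a bond order of 1.11 for N5-N9.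

How much charge passes between the partners? Partner B has given up 0.09 e of charge at the transition state, and partner A has taken up 0.09 e of charge at the transition state. On N1 the calculation has a charge of -0.36 e on N1 at the reactant end of the path and then a charge of -0.23 e on N1 at the transition state.

How far has each bond come? C3-N1 has covered 41% of the way to its product bond order; N9-H3 has covered 66% of the way to its product bond order; C3-H3 has covered 65% of the way to its product bond order. N9-H3 is further along than C3-N1 at the transition state, and C3-H3 is further along than C3-N1 at the transition state.

What kind of transition state is this? Along the path the bonds change in one stage, and the three forming and breaking bonds have made 58% of their change in bond order on average at the transition state. The blind forecast that the transition state would be central holds: this is a central transition state.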